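Start with what hangs on the four carbons that react. The dipole `C/[N+:3]([CH2-:1])=[CH:7]\C` has a bare methylene end at C1 and a methyl group on its other end, C7, and the middle atom N3 carries a methyl group of its own. The alkene `C[C:9](CC#N)=[CH2:8]` has a bare methylene end at C8, while its inner carbon C9 carries a methyl group and a cyanomethyl group. Each molecule brings one substituted carbon and one methylene end to the reaction.

The fork lies in how these ends pair up. Two bonds form either way. In one pairing, C7-C8 and C1-C9 form, and C8 stands between the two substituted carbons in the new ring: `C/[N+:3]([CH2-:1])=[CH:7]\C.C[C:9](CC#N)=[CH2:8]>>C[N:3]1[CH2:1][C@@:9](C)(CC#N)[CH2:8][C@H:7]1C`. In the other pairing, C7-C9 and C1-C8 form, and the two substituted carbons end up bonded to each other: `C/[N+:3]([CH2-:1])=[CH:7]\C.C[C:9](CC#N)=[CH2:8]>>C[N:3]1[CH2:1][CH2:8][C@:9](C)(CC#N)[C@@H:7]1C`. Both pairings give a five-membered ring holding N3, C1, C7, C8 and C9. Each pairing can pass through an endo or an exo transition state, and that makes four paths: the exo substituted carbons apart path to `C[C@@H]1C[C@](C)(CC#N)CN1C`, the endo substituted carbons bonded path to `C[C@H]1N(C)CC[C@]1(C)CC#N`, the endo substituted carbons apart path to `C[C@@H]1C[C@@](C)(CC#N)CN1C` and the exo substituted carbons bonded path to `C[C@@H]1N(C)CC[C@]1(C)CC#N`.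

The forecaster reasoned that the cyano group would be too far from the double bond to activate it. The forecaster expected that the pairing of the ends would matter most. The forecaster thought that joining C7 to C9 would build a quaternary centre beside a tertiary one. The methyl group on C7 would then run into the groups on C9, and that pairing should sit clearly higher. The forecaster reasoned that the apart pairing would give each new bond one open carbon. The forecaster reasoned that endo would gain nothing without a conjugating group and would add repulsion near the nitrogen methyl group. The forecaster judged that exo would lie slightly below endo in each pairing, by a gap smaller than the one between the pairings. The forecaster expected that the barriers would rise from exo apart through endo apart and exo bonded to endo bonded.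

Here the level is ωB97M-V/def2-TZVP//B3LYP-D3(BJ)/def2-SVP in the gas phase, energies are told in electronic energy and a barrier is measured from the separated molecules, save where something else is named. The blind forecast that the barriers would rise in the order the exo substituted carbons apart path, the endo substituted carbons apart path, the exo substituted carbons bonded path and the endo substituted carbons bonded path stays open: the calculation does not settle it: in rising order of the barrier in electronic energy above the separated molecules at ωB97M-V/def2-TZVP//B3LYP-D3(BJ)/def2-SVP in the gas phase: the exo substituted carbons apart path, -4.5 kcal/mol, and the exo substituted carbons bonded path, -4.4 kcal/mol, and the endo substituted carbons apart path, -3.8 kcal/mol, and the endo substituted carbons bonded path, -3.5 kcal/mol, about the same.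

Now the two exo paths side by side. The barrier in electronic energy above the separated molecules at ωB97M-V/def2-TZVP//B3LYP-D3(BJ)/def2-SVP in the gas phase of the exo substituted carbons bonded path and that of the exo substituted carbons apart path lie 0.1 kcal/mol apart, which counts as about the same. The exo substituted carbons apart path and the exo substituted carbons bonded path lie too close to name a winner. The two apart paths make the next pair: the barrier in electronic energy above the separated molecules at ωB97M-V/def2-TZVP//B3LYP-D3(BJ)/def2-SVP in the gas phase of the exo substituted carbons apart path and that of the endo substituted carbons apart path lie 0.7 kcal/mol apart, which counts as about the same. One further pair remains: the barrier in electronic energy above the separated molecules at ωB97M-V/def2-TZVP//B3LYP-D3(BJ)/def2-SVP in the gas phase of the endo substituted carbons bonded path and that of the exo substituted carbons apart path lie 1.0 kcal/mol apart, which counts as about the same. Over the series the calculation comes to a range of 1.0 kcal/mol between the lowest and the highest value of the barrier in electronic energy above the separated molecules at ωB97M-V/def2-TZVP//B3LYP-D3(BJ)/def2-SVP in the gas phase in the series. The functional used for the geometries offers a second view of the same saddle points. The exo pair shows a barrier of -7.9 kcal/mol in electronic energy above the separated molecules at B3LYP-D3(BJ)/def2-SVP in the gas phase on the exo substituted carbons apart path and a barrier of -8.1 kcal/mol in electronic energy above the separated molecules at B3LYP-D3(BJ)/def2-SVP in the gas phase on the exo substituted carbons bonded path. The endo pair shows a barrier of -6.7 kcal/mol in electronic energy above the separated molecules at B3LYP-D3(BJ)/def2-SVP in the gas phase on the endo substituted carbons apart path and a barrier of -7.0 kcal/mol in electronic energy above the separated molecules at B3LYP-D3(BJ)/def2-SVP in the gas phase on the endo substituted carbons bonded path.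

How far have the new bonds come at these saddle points? Bond orders are Wiberg bond orders in the IAO basis, at B3LYP-D3(BJ)/def2-SVP. The transition state is early in all four paths. Start with the apart pairing, where C7-C8 and C1-C9 are the new bonds. C7-C8 has covered 23% of the way to its product bond order at the transition state of the exo substituted carbons apart path, and C1-C9 has covered 22% of the way to its product bond order. At the transition state of the exo substituted carbons apart path, C7-C8 and C1-C9 are about equally far along. On the endo side, C7-C8 has covered 21% of the way to its product bond order at the transition state of the endo substituted carbons apart path, and C1-C9 has covered 20% of the way to its product bond order. C7-C8 and C1-C9 are about equally far along at the transition state of the endo substituted carbons apart path.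

The bonded pairing has C7-C9 and C1-C8 as its new bonds. C7-C9 has covered 18% of the way to its product bond order at the transition state of the exo substituted carbons bonded path, and C1-C8 has covered 22% of the way to its product bond order. At the transition state of the exo substituted carbons bonded path, C1-C8 and C7-C9 are about equally far along. On the endo side, C7-C9 has covered 15% of the way to its product bond order at the transition state of the endo substituted carbons bonded path, and C1-C8 has covered 20% of the way to its product bond order. C1-C8 and C7-C9 are about equally far along at the transition state of the endo substituted carbons bonded path.

How evenly do the two new bonds grow on each path? In rising order of the synchronicity at the transition state: the endo substituted carbons bonded path, 0.88, and the exo substituted carbons bonded path, 0.89, about the same; the exo substituted carbons apart path, 0.97, and the endo substituted carbons apart path, 0.99, about the same.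

Past the saddle points, all four paths run down to the five-membered ring. The calculation gives a reaction energy on the exo substituted carbons apart path of -79.3 kcal/mol in electronic energy between the separate, relaxed molecules of the two sides at ωB97M-V/def2-TZVP//B3LYP-D3(BJ)/def2-SVP in the gas phase. Its bonded exo counterpart has a reaction energy on the exo substituted carbons bonded path of -78.4 kcal/mol in electronic energy between the separate, relaxed molecules of the two sides at ωB97M-V/def2-TZVP//B3LYP-D3(BJ)/def2-SVP in the gas phase. The endo paths show a reaction energy on the endo substituted carbons apart path of -78.8 kcal/mol in electronic energy between the separate, relaxed molecules of the two sides at ωB97M-V/def2-TZVP//B3LYP-D3(BJ)/def2-SVP in the gas phase, and beside it stands a reaction energy on the endo substituted carbons bonded path of -77.9 kcal/mol in electronic energy between the separate, relaxed molecules of the two sides at ωB97M-V/def2-TZVP//B3LYP-D3(BJ)/def2-SVP in the gas phase.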